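Which bonds have to be made and broken, and between which labelled atoms, in `COC(=O)C[N+:6](=[CH2:7])[O-:4].C/[CH:5]=[CH:2]/C=O>>COC(=O)C[N:6]1[CH2:7][C@@H:5](C)[C@H:2](C=O)[O:4]1`?

The step drawn here, read from left to right, is a 1,3-dipolar cycloaddition of a nitrone to an alkene.

Two bonds form, C7-C5 and O4-C2. C7-N6 drops to a single bond, and C5-C2 drops to a single bond. No pair of bonded atoms parts: every atom of both molecules stays in the product.

What does the nitrone bring to these bonds? In `[CH2:7]=[N+:6]([O-:4])CC(=O)OC` the nitrogen N6 carries a formal positive charge and the oxygen O4 a formal negative charge. N6 holds three partners: O4, the methylene end C7 through its double bond, and a methylene carbon that leads on to a methyl ester. C7 bears two hydrogens. The ester group carries no labelled atom.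

What does the alkene bring? The molecule `C/[CH:5]=[CH:2]/C=O` is crotonaldehyde, a chain of four carbons with a trans double bond between C5 and C2. C5 bears the methyl group and one hydrogen. C2 bears the aldehyde group and one hydrogen.

Which end meets which? C7 joins the carbon with the methyl group, and O4 joins the carbon with the aldehyde group. At the saddle point of this step the reacting atoms N6, C7, C5, C2 and O4 form a ring, and its shape is exo, with the aldehyde's carbonyl group s-cis to the reacting double bond C5-C2.

What is new in the product? The molecule `COC(=O)C[N:6]1[CH2:7][C@@H:5](C)[C@H:2](C=O)[O:4]1` holds a saturated five-membered ring of N6, C7, C5, C2 and O4. C5 now bears the methyl group, C2 bears the aldehyde group and O4, and both are drawn as stereocentres. N6 and O4 carry no formal charge.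

Geometries from B3LYP-D3(BJ)/def2-SVP; on them electronic energies in the gas phase, barriers from the separated molecules.

-0.7 kcal/mol: by so much this step's barrier moves from M06-2X/def2-TZVP, 11.1 kcal/mol, to ωB97M-V/def2-TZVP, 10.4 kcal/mol.

For that change the class's median is -0.7 kcal/mol over 299 steps computed alike; eight of ten lie between -1.3 kcal/mol and -0.2 kcal/mol; this step lies inside that span.

What to allow for on a next step of this class computed alike: 0.6 kcal/mol around the barrier at M06-2X/def2-TZVP with the class's median added, as in eight of ten or more of these steps.

Tried on this step: 10.4 kcal/mol expected, 10.4 kcal/mol found at ωB97M-V/def2-TZVP: off by 0.0 kcal/mol, inside the allowance.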